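I start at the reactant end, with the two partners side by side and every bond as drawn. The reaction is `C[C:8](C)=[NH:7].CO[C:9](C)([NH2:6])[CH3:3]>>CO[C:9](C)=[CH2:3].C[C:8](C)([NH2:7])[NH2:6]`. One partner is `C[C:8](C)=[NH:7]`, with a double bond between C8 and N7. The other is `CO[C:9](C)([CH3:3])[NH2:6]`. Its C9 carries a methoxy group, N6 with its two hydrogens, a plain methyl group and C3, a second methyl carbon that holds H3. On the other side stand `[CH2:3]=[C:9](C)OC`, with its double bond between C9 and C3, and `C[C:8](C)([NH2:7])[NH2:6]`, with N6 and N7 both on C8.

I will track the bonds by number. Bond orders are Wiberg bond orders in the IAO basis and charges are IAO charges.

Now I write down what has to change. C8-N6 forms. N7-H3 forms. H3-C3 breaks. N6-C9 breaks. C8-N7 drops to a single bond. C9-C3 rises to a double bond. I trace the atoms round: C8, N7, H3, C3, C9, N6, then back to C8. That is a ring of six atoms. So one partner hands over a hydrogen and a nitrogen group at once, in a single drawn exchange, and the other takes up both.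

Three things are open. Where on the path does the transition state lie? How high is it? Do the bonds change together or one after the other? I need one convention for the energies. Energies are given in electronic energy at B3LYP-D3(BJ)/def2-SVP in the gas phase, unless something else is named, and a barrier is counted from the complex of the two partners.

I go onto the climb and keep my eye on the four bonds that form or break, C8-N6, N7-H3, H3-C3 and N6-C9. At 25% of the stretch of the path in which the bonds change the electronic energy at B3LYP-D3(BJ)/def2-SVP in the gas phase is 33.4 kcal/mol above the complex of the two partners, with C8-N6 at 1.96 Å (bond order 0.30), N7-H3 at 1.79 Å (0.10), H3-C3 at 1.11 Å (0.84), N6-C9 at 1.47 Å (0.96).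

Next I go to the top. Where does it stand? The transition state comes at 47% of the stretch of the path in which the bonds change. Judged by how far the bond changes have come, the transition state is central.

How high is it? The climb comes out as a barrier of 58.2 kcal/mol in electronic energy above the complex of the two partners at B3LYP-D3(BJ)/def2-SVP in the gas phase. It also comes out as a barrier of 60.6 kcal/mol in electronic energy above the complex of the two partners at ωB97M-V/def2-TZVP//B3LYP-D3(BJ)/def2-SVP in the gas phase.

Now the sequence. I take the two bonds that carry H3. Along the path H3-C3 and N7-H3 change together. Then I set the carbon-nitrogen bond on C9 against the new one on C8. Along the path N6-C9 lags behind C8-N6. I want the places on the path for these two. C8-N6 is half changed at 37% of the stretch of the path in which the bonds change. N6-C9 is half changed at 77% of that stretch. The hydrogen against that same bond on C9 is the remaining comparison. Along the path H3-C3 changes before N6-C9. Does anything sit between the two parts of this sequence? The path runs in two stages through a single transition state, with no minimum between them.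

Down the other side, I watch N6-C9, the bond that frees C9 from the nitrogen. At 98% of the stretch of the path in which the bonds change the electronic energy at B3LYP-D3(BJ)/def2-SVP in the gas phase is 38.0 kcal/mol above the complex of the two partners, with C8-N6 at 1.47 Å (bond order 0.96), N7-H3 at 1.02 Å (0.89), H3-C3 at 2.23 Å (0.03), N6-C9 at 2.12 Å (0.16). At 98% of that stretch the path is not yet at its end: the energy there lies 33.1 kcal/mol above the minimum at the product end of the path. The step has a 4.9 kcal/mol reaction energy in electronic energy between the minima at the two ends of the path at B3LYP-D3(BJ)/def2-SVP in the gas phase.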